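Question: for the ring closure `C[C:5](=[N:9]/N)/[C:1](C)=[CH:3]/O>>C[C:5]1=[C:1](C)[C@@H:3](O)[N:9]1N`, how high is the barrier at each level applied to it, and how does the number move when the level changes?

Start with the groups around the reacting atoms in `C[C:5](=[N:9]/N)/[C:1](C)=[CH:3]/O`. C3 bears a hydroxyl group and one hydrogen and is double-bonded to C1. C1 carries a methyl group and is joined by a single bond to C5. C5 carries a methyl group of its own and is double-bonded to N9, and N9 holds an amino group. The four labelled atoms thus make a chain with two double bonds and a single bond between them, C3 at one end and N9 at the other.

In the product `C[C:5]1=[C:1](C)[C@@H:3](O)[N:9]1N` the two ends are joined. C3-N9 forms. C1-C3 drops to a single bond, C5-C1 rises to a double bond, and C5-N9 drops to a single bond. C3 keeps its hydroxyl group and becomes a stereocentre, and N9 keeps its amino group. At the saddle point the reacting atoms form a ring of four atoms.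

The saddle point and the minima on both sides of it were optimised at B3LYP-D3(BJ)/def2-SVP, and every other level enters as a single point on those geometries. How high is the climb at the geometry's own level? What does each of the other levels give for it? Which way does each of them move the number?

On the convention, barriers are counted from the minimum at the reactant end of the path; unless something else is named they are given in electronic energy, in the gas phase, at B3LYP-D3(BJ)/def2-SVP. For the closure of C3 onto N9 the calculation gives the following: on the geometries optimised at B3LYP-D3(BJ)/def2-SVP, the saddle point's and those of the minima on both sides, the barrier in electronic energy above the minimum at the reactant end of the path in the gas phase comes to 53.5 kcal/mol at B3LYP-D3(BJ)/def2-SVP, 53.4 kcal/mol at B3LYP/def2-SVP, 54.6 kcal/mol at M06-2X/def2-TZVP and 52.1 kcal/mol at ωB97M-V/def2-TZVP.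

The reaction energies come next, in the same order of levels. At the geometry's own level the calculation gives a reaction energy in electronic energy between the minima at the two ends of the path at B3LYP-D3(BJ)/def2-SVP in the gas phase that comes to 18.7 kcal/mol. Next stands a reaction energy in electronic energy between the minima at the two ends of the path at B3LYP/def2-SVP//B3LYP-D3(BJ)/def2-SVP in the gas phase that comes to 17.8 kcal/mol. The third level yields a reaction energy in electronic energy between the minima at the two ends of the path at M06-2X/def2-TZVP//B3LYP-D3(BJ)/def2-SVP in the gas phase that comes to 16.8 kcal/mol. The fourth yields a reaction energy in electronic energy between the minima at the two ends of the path at ωB97M-V/def2-TZVP//B3LYP-D3(BJ)/def2-SVP in the gas phase that comes to 15.4 kcal/mol.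

Now the shifts of the barrier against the geometry's own level. According to the calculation, going from B3LYP-D3(BJ)/def2-SVP to B3LYP/def2-SVP//B3LYP-D3(BJ)/def2-SVP, in electronic energy in the gas phase, moves the barrier, counted from the minimum at the reactant end of the path, by 0.1 kcal/mol, which counts as about the same. For the next level, going from B3LYP-D3(BJ)/def2-SVP to M06-2X/def2-TZVP//B3LYP-D3(BJ)/def2-SVP, in electronic energy in the gas phase, raises the barrier, counted from the minimum at the reactant end of the path, by 1.1 kcal/mol. Finally, going from B3LYP-D3(BJ)/def2-SVP to ωB97M-V/def2-TZVP//B3LYP-D3(BJ)/def2-SVP, in electronic energy in the gas phase, lowers the barrier, counted from the minimum at the reactant end of the path, by 1.3 kcal/mol.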